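`N[C:3](=[O:7])/[CH:1]=[CH:6]/N`

Student: If a paper quotes a barrier for this ring closure, how far does the number depend on the level that produced it?

Tutor: Start with the ring of atoms in which the bonds change. At the saddle point the reacting atoms C6, C1, C3 and O7 form a ring of four atoms. The whole step is `N[C:3](=[O:7])/[CH:1]=[CH:6]/N>>N[C:3]1=[CH:1][C@@H:6](N)[O:7]1`. In the reactant `N/[CH:6]=[CH:1]/[C:3](N)=[O:7]`, C3 carries the carbonyl oxygen O7 and an amino group, C1 sits beside it, and C6 bears the other amino group. O7 reaches across to C6, and C6-O7 forms. The drawn structures show the rest of the change. C1-C6 drops to a single bond. C3-C1 rises to a double bond. C3-O7 drops to a single bond. The product is `NC1=C[C@@H](N)O1`, in which oxygen and three carbons are joined in a cycle.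

The saddle point and the minima on both sides of it were optimised at B3LYP-D3(BJ)/def2-SVP. The other levels were then applied to those same structures as single points. Two questions are open. How high is the barrier at each level? And how does each of the other levels stand against the geometry's own?

A word on conventions comes before any energy: what follows is electronic energy at B3LYP-D3(BJ)/def2-SVP in the gas phase wherever nothing else is named, with each barrier counted from the minimum at the reactant end of the path.

For the climb from the open chain to the saddle point, the optimising level gives a 44.2 kcal/mol barrier in electronic energy above the minimum at the reactant end of the path at B3LYP-D3(BJ)/def2-SVP in the gas phase. Next in line stands a 44.1 kcal/mol barrier in electronic energy above the minimum at the reactant end of the path at B3LYP/def2-SVP//B3LYP-D3(BJ)/def2-SVP in the gas phase. Then comes a 43.5 kcal/mol barrier in electronic energy above the minimum at the reactant end of the path at M06-2X/def2-TZVP//B3LYP-D3(BJ)/def2-SVP in the gas phase. The remaining single point yields a 41.4 kcal/mol barrier in electronic energy above the minimum at the reactant end of the path at ωB97M-V/def2-TZVP//B3LYP-D3(BJ)/def2-SVP in the gas phase.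

The reaction energies are a separate matter. From reactant to product the calculation finds a 41.8 kcal/mol reaction energy in electronic energy between the minima at the two ends of the path at B3LYP-D3(BJ)/def2-SVP in the gas phase. Beside it stands a 41.6 kcal/mol reaction energy in electronic energy between the minima at the two ends of the path at B3LYP/def2-SVP//B3LYP-D3(BJ)/def2-SVP in the gas phase. The next entry is a 37.8 kcal/mol reaction energy in electronic energy between the minima at the two ends of the path at M06-2X/def2-TZVP//B3LYP-D3(BJ)/def2-SVP in the gas phase. The list closes with a 37.0 kcal/mol reaction energy in electronic energy between the minima at the two ends of the path at ωB97M-V/def2-TZVP//B3LYP-D3(BJ)/def2-SVP in the gas phase.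

Now the shifts of the barrier, in the same order of levels. Set against B3LYP-D3(BJ)/def2-SVP, B3LYP/def2-SVP//B3LYP-D3(BJ)/def2-SVP moves the barrier, counted from the minimum at the reactant end of the path, by 0.1 kcal/mol, which counts as about the same, both in electronic energy in the gas phase. Set against B3LYP-D3(BJ)/def2-SVP, M06-2X/def2-TZVP//B3LYP-D3(BJ)/def2-SVP moves the barrier, counted from the minimum at the reactant end of the path, by 0.6 kcal/mol, which counts as about the same, both in electronic energy in the gas phase. Set against B3LYP-D3(BJ)/def2-SVP, ωB97M-V/def2-TZVP//B3LYP-D3(BJ)/def2-SVP lowers the barrier, counted from the minimum at the reactant end of the path, by 2.7 kcal/mol, both in electronic energy in the gas phase.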